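Let us begin with the groups around the reacting atoms in this reaction: `COC(=O)[N-:1][N+:6](C)=[CH2:4].c1cncc([C:2]#[CH:3])c1>>COC(=O)[N:1]1[N:6](C)[CH2:4][C:2](c2cccnc2)=[CH:3]1`. The step drawn here, read from left to right, is a 1,3-dipolar cycloaddition of an azomethine imine to an alkyne. What do you find in `[CH2:4]=[N+:6](C)[N-:1]C(=O)OC`? Its reacting part is a chain of three atoms: N1, N6 and C4. N1 carries a negative formal charge and bears a methoxycarbonyl group. N6, in the middle, carries a positive formal charge and bears a methyl group. C4 is a methylene end, double-bonded to N6.

And what about `[CH:3]#[C:2]c1cccnc1`? It is a pyridine ring with an ethynyl group at its meta position. C2 is the inner alkyne carbon, bonded to that ring, and C3 is the outer alkyne carbon, which bears a hydrogen.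

Which bonds change? Two bonds form, one at each end of the chain. C4-C2 is a new bond, joining the methylene end to the ring-bearing alkyne carbon. N1-C3 is a new bond, joining the nitrogen that bears the methoxycarbonyl group to the alkyne carbon that bears the hydrogen. C4-N6 drops to a single bond. C2-C3 is a triple bond in the alkyne and a double bond in the product.

What is new in `COC(=O)[N:1]1[CH:3]=[C:2](c2cccnc2)[CH2:4][N:6]1C`? It has a five-membered ring, neither nitrogen has a formal charge, and C4 is now a methylene group bonded to both N6 and C2.

Both barriers are electronic energies in the gas phase, counted from the separated molecules, on geometries from B3LYP-D3(BJ)/def2-SVP. From B3LYP/def2-SVP to B3LYP-D3(BJ)/def2-SVP this step's barrier goes from 14.0 kcal/mol to 5.4 kcal/mol: by -8.6 kcal/mol. In its class the 392 steps computed alike have a median move of -8.6 kcal/mol; eight of ten are found in the span from -10.1 kcal/mol to -7.3 kcal/mol: this step lies inside that span. For a next step computed alike expect the barrier at B3LYP-D3(BJ)/def2-SVP within 1.5 kcal/mol of its barrier at B3LYP/def2-SVP plus the class's median: in eight of ten cases or more a counted step stayed within the allowance. With no median added, this step's two barriers, 14.0 kcal/mol and 5.4 kcal/mol, are 8.6 kcal/mol apart; after the median is added the sum, 5.4 kcal/mol, stands 0.0 kcal/mol away, within the allowance. This step is one of the 392 steps counted.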